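`C[C:1](C)=[CH:10][N+](=O)[O-].Fc1cc(F)cc([C:4](=[O:3])[O:8][OH:7])c1`

Take a look at the two molecules as drawn, class. C1 carries two methyl groups and is double-bonded to C10, which carries a hydrogen and a nitro group. In the partner, C4 sits on a ring with two fluorine atoms; it is double-bonded to O3 and single-bonded to O8, and the chain runs on through O7 to H7. Here is the step: `C[C:1](C)=[CH:10][N+](=O)[O-].Fc1cc(F)cc([C:4](=[O:3])[O:8][OH:7])c1>>C[C:1]1(C)[C@@H:10]([N+](=O)[O-])[O:7]1.Fc1cc(F)cc([C:4]([OH:3])=[O:8])c1`. The step drawn here, read from left to right, is an epoxidation of an alkene by a peracid (the Prilezhaev reaction).

Which bonds change? C1-O7, C10-O7 and H7-O3 form, while O7-O8 and O7-H7 break. C1-C10 drops to a single bond, O8-C4 rises to a double bond and C4-O3 drops to a single bond.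

What would you predict from the structures alone? The forecaster reasoned that the nitro group on C10 would withdraw density from the double bond. The barrier should then stand above that of a simple trialkyl alkene, since the peracid oxygen would be electrophilic. The forecaster expected the two methyl groups on C1 to push the other way. It thought the two fluorine atoms would make the peracid a stronger oxidant. The forecaster reasoned that a weak oxygen-oxygen bond and a carbon-carbon pi bond would give way to two strong carbon-oxygen bonds and a carboxylic acid, so the step should be strongly downhill. It thought the nitro group would temper that somewhat.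

Now you need a convention. Unless something else is named, barriers are counted from the separated molecules and given in electronic energy, in the gas phase, at ωB97M-V/def2-TZVP//B3LYP-D3(BJ)/def2-SVP.

How high is the saddle point, then? The calculation finds a barrier that comes to 25.0 kcal/mol above the separated molecules, in electronic energy at ωB97M-V/def2-TZVP//B3LYP-D3(BJ)/def2-SVP in the gas phase. The blind forecast of 22.0 kcal/mol for the barrier in electronic energy above the separated molecules at ωB97M-V/def2-TZVP//B3LYP-D3(BJ)/def2-SVP in the gas phase was 3.0 kcal/mol too low.

But you can quote this same saddle point in other kinds of energy. Bring in zero-point energy and you get a barrier that comes to 24.3 kcal/mol above the separated molecules, in electronic energy with zero-point energy at ωB97M-V/def2-TZVP//B3LYP-D3(BJ)/def2-SVP in the gas phase. The enthalpy of activation is the heat you must supply at constant pressure to take the reactants to the saddle point. For this step, you are looking at a barrier that comes to 24.4 kcal/mol above the separated molecules, in enthalpy at ωB97M-V/def2-TZVP//B3LYP-D3(BJ)/def2-SVP in the gas phase. Turn to free energy and you arrive at a barrier that comes to 35.7 kcal/mol above the separated molecules, in free energy (harmonic, 1 atm) at ωB97M-V/def2-TZVP//B3LYP-D3(BJ)/def2-SVP in the gas phase. What about the low modes? Their treatment after Grimme brings a barrier that comes to 37.7 kcal/mol above the separated molecules, in free energy (low modes after Grimme, 1 atm) at ωB97M-V/def2-TZVP//B3LYP-D3(BJ)/def2-SVP in the gas phase. The standard state is the last thing to vary, and it gives a barrier that comes to 33.8 kcal/mol above the separated molecules, in free energy (harmonic, 1 M) at ωB97M-V/def2-TZVP//B3LYP-D3(BJ)/def2-SVP in the gas phase, next to a barrier that comes to 35.8 kcal/mol above the separated molecules, in free energy (low modes after Grimme, 1 M) at ωB97M-V/def2-TZVP//B3LYP-D3(BJ)/def2-SVP in the gas phase.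

From where do you count? Start from the minimum at the reactant end of the path and you get a barrier that comes to 32.0 kcal/mol above the complex of the two partners, in electronic energy at ωB97M-V/def2-TZVP//B3LYP-D3(BJ)/def2-SVP in the gas phase. The same zero in free energy gives a barrier that comes to 30.4 kcal/mol above the complex of the two partners, in free energy (low modes after Grimme, 1 atm) at ωB97M-V/def2-TZVP//B3LYP-D3(BJ)/def2-SVP in the gas phase.

Where does the step lead? The path has a reaction energy of -55.4 kcal/mol between the minima at the two ends of the path, in electronic energy at ωB97M-V/def2-TZVP//B3LYP-D3(BJ)/def2-SVP in the gas phase. The geometry method gives a reaction energy of -52.8 kcal/mol between the minima at the two ends of the path, in electronic energy at B3LYP-D3(BJ)/def2-SVP in the gas phase. The two sides show a reaction energy of -53.0 kcal/mol between the separate, relaxed molecules of the two sides, in electronic energy at ωB97M-V/def2-TZVP//B3LYP-D3(BJ)/def2-SVP in the gas phase. The blind forecast of -50.0 kcal/mol for the reaction energy in electronic energy between the separate, relaxed molecules of the two sides at ωB97M-V/def2-TZVP//B3LYP-D3(BJ)/def2-SVP in the gas phase was 3.0 kcal/mol too high.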